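Let me start with the forecaster's view. What could it see? The structures, the bonds that change, and what was asked. It saw no number of the calculation. I put the step down as drawn: `C1C[C@@H]([N:8](C1)CCC(=O)O)COc1ccc(cc1)Oc1ccc(cc1)Cl.CNC([CH2:5][Cl:4])=O>>CNC(=O)[CH2:5][N@@+:8]1(CCC(=O)O)CCC[C@@H]1COc1ccc(Oc2ccc(Cl)cc2)cc1.[Cl-:4]`. As drawn, the step is a displacement of halide from an alkyl halide by a tertiary amine.

I read the structures before anything else. The substrate carries a five-membered ring with one nitrogen. That nitrogen is N8. It bears a chain ending in a carboxylic acid. One ring carbon next to N8 carries an aryloxymethyl arm. The chloroacetamide has C5 between the amide carbonyl and Cl4. In this step N8-C5 forms and C5-Cl4 breaks. On the left both molecules are neutral. On the right N8 bears a positive charge and Cl4 is a chloride anion.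

Now its reasoning, which I keep short. The forecaster reasoned that charges appearing from a neutral pair would be costly. It thought the amide carbonyl would make C5 more electrophilic than a simple alkyl chloride. It argued that the amide hydrogen and the acid hydrogen could lean toward the departing chloride. It concluded that these contacts should lower the barrier noticeably. The forecaster judged N8 to be hindered by its substituents, and it reasoned that this would push the other way. It also thought that contacts made by N8 before reaction would have to be given up. The forecaster concluded that these effects would balance at one value for the barrier.

Then the lengths. It expected C5-Cl4 to stretch beyond its normal length as chloride character built up. It expected hindrance at N8 to keep N8-C5 slightly long.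

Now the calculation. How high is the climb? The source of both energies and geometries is the neural network potential OrbMol v2. Gas-phase free energy (1 atm, 298 K, Grimme's treatment of low modes) is meant, measured from the complex of both partners, unless noted. The calculation finds a barrier of 35.1 kcal/mol. The blind forecast of 25.0 kcal/mol for the barrier proved 10.1 kcal/mol too low. A single initial conformer underlies the barrier.

Next, the two molecules. The charges and the Wiberg bond orders were taken from GFN2-xTB. The substrate has given up charge at the transition state, and the chloroacetamide has taken up charge at the saddle point.

I turn to the geometry around C5. There I read N8-C5-Cl4 at 170° at the transition state.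

Take the bond to chlorine. I use a C5-Cl4 distance of 1.79 Å in the path's first minimum as my reference. Against it stand a C5-Cl4 bond order of 0.46 in the transition structure and a C5-Cl4 distance of 2.37 Å at the saddle. The guess of 2.40 Å for C5-Cl4 proved 0.03 Å too long.

Now the new bond, N8-C5. I note N8-C5 measuring 1.51 Å at the product end of the path. Beside it stand an N8-C5 bond order of 0.39 in the transition state and an N8-C5 distance of 1.99 Å at the transition state. The forecast of 2.00 Å for N8-C5 was 0.01 Å too long. The potential was built to copy ωB97M-V in def2-TZVPD.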